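The reactant end of the path holds two separate molecules, with every bond as drawn on the left of this scheme: `Fc1c(F)c(F)c([N:7]=[N+:9]=[N-:3])c(F)c1F.O=[N+]([O-])[C:1]1=[CH:2]CCC1>>O=[N+]([O-])[C@@:1]12CCC[C@@H:2]1[N:3]=[N:9][N:7]2c1c(F)c(F)c(F)c(F)c1F`. The step drawn here, read from left to right, is a 1,3-dipolar cycloaddition of an azide to an alkene.

The azide `Fc1c(F)c(F)c([N:7]=[N+:9]=[N-:3])c(F)c1F` carries a chain of three nitrogen atoms. N7 is bonded to a carbon of the pentafluorophenyl ring and to N9, N9 bears a positive formal charge, and N3, at the far end of the chain, bears a negative one. The alkene `O=[N+]([O-])[C:1]1=[CH:2]CCC1` is a cyclopentene ring with a nitro group on C1. Its double bond joins C1 to C2, and C2 bears a hydrogen atom.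

Reading across the arrow to `O=[N+]([O-])[C@@:1]12CCC[C@@H:2]1[N:3]=[N:9][N:7]2c1c(F)c(F)c(F)c(F)c1F` shows which bonds must change. Two bonds form, N7-C1 and N3-C2: each end of the nitrogen chain takes one carbon of the double bond, so a ring closes. That new ring has five atoms, C1, C2, N3, N9 and N7, and it shares C1-C2 with the carbocycle. C1-C2 drops to a single bond, and N7-N9 drops to a single bond as well. The formal charges on N9 and N3 are gone from the drawing of the product, while the nitro group stays on C1 and the aryl ring stays on N7.

Following these atoms along the path takes two conventions. Throughout, unless the sentence names something else, read every energy as electronic energy at B3LYP-D3(BJ)/def2-SVP in the gas phase and every barrier as measured from the complex of the two partners. In the same way, the bond orders are of Wiberg's kind, in the IAO basis. The path has a single stage.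

The atoms to watch are N7 with C1 and N3 with C2: once 27% of the stretch of the path in which the bonds change lies behind, the electronic energy at B3LYP-D3(BJ)/def2-SVP in the gas phase has come to 19.9 kcal/mol above the complex of the two partners; N7-C1 measures 2.33 Å (bond order 0.15), N3-C2 measures 2.22 Å (0.22).

Where does the transition state lie? The transition state is reached at 42% of the stretch of the path in which the bonds change.

How high does it stand? The calculation finds a barrier of 21.8 kcal/mol in electronic energy above the complex of the two partners at B3LYP-D3(BJ)/def2-SVP in the gas phase. Beside it stands a barrier of 24.6 kcal/mol in electronic energy above the complex of the two partners at ωB97M-V/def2-TZVP//B3LYP-D3(BJ)/def2-SVP in the gas phase.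

How far have the two forming bonds changed at the transition state? At the transition state the two forming bonds stand, on average, at 34% of their change in bond order; under 40% counts as early and over 60% as late, so it is early; the per cent of the stretch measures something else, the place on the way.

Then attention returns to N7-C1 and N3-C2: once 97% of the stretch of the path in which the bonds change lies behind, the electronic energy at B3LYP-D3(BJ)/def2-SVP in the gas phase has come to 8.8 kcal/mol below the complex of the two partners; N7-C1 measures 1.60 Å (bond order 0.87), N3-C2 measures 1.51 Å (0.96).

The path goes on beyond the point at 97% of that stretch: the energy there is still 8.2 kcal/mol above the minimum at the product end of the path. The step has a reaction energy that comes to -17.0 kcal/mol in electronic energy between the minima at the two ends of the path at B3LYP-D3(BJ)/def2-SVP in the gas phase. This step's reaction energy is better taken from ωB97M-V/def2-TZVP, which on the same geometries gives -24.5 kcal/mol.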